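The forecaster could see the structures and the bonds that change, and it could see no number of the calculation. What can anyone read from the drawing alone? The reaction as drawn is `C[C:3](C(F)(F)F)=[CH2:4].O=[N+]([O-])c1cccc([C:9](=[O:10])[O:1][OH:5])c1>>C[C@@:3]1(C(F)(F)F)[CH2:4][O:5]1.O=[N+]([O-])c1cccc([C:9]([OH:10])=[O:1])c1`. As drawn, from left to right, this step is an epoxidation of an alkene by a peracid (the Prilezhaev reaction). Partner A is `[CH2:4]=[C:3](C)C(F)(F)F`, which bears C3 and C4, and partner B is `[O:10]=[C:9]([O:1][OH:5])c1cccc([N+](=O)[O-])c1`, which bears O1, O5, H5, C9 and O10.

Partner A carries a methyl group and a trifluoromethyl group on C3, and C4 is a methylene end. In partner B, O5 bears H5 and is joined to O1, O1 is joined to C9, and O10 is the carbonyl oxygen on C9. A nitro group stands on the ring, meta to that carbon. The drawing then says what must change. C4-O5 and C3-O5 form and close a ring, O5-O1 and O5-H5 break, and H5-O10 forms. C4-C3 drops to a single bond, O1-C9 rises to a double bond and C9-O10 drops to a single bond.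

What has to be known is how high the climb is, how long the bonds are at its top, and how far along that top lies. The forecaster reasoned that the methyl group on C3 would speed the attack. It reasoned that the trifluoromethyl group on the same carbon would drain the double bond and leave a poor nucleophile. The forecaster judged that the nitro group would make partner B more electrophilic and partly compensate. It concluded that the barrier would stand somewhat above that of a simple alkylated alkene.

The forecaster reasoned that positive charge at C3 would be disfavoured by the trifluoromethyl group. It expected O5 to lean toward C4 and C3-O5 to stay long. The proton transfer was thought to come late, with H5 still essentially bonded to O5 and that bond only slightly stretched. The forecaster concluded that partial bonds to carbon, a partly cleaved O5-O1 and a proton that had hardly moved would make the transition state central between reactant and product.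

Which energy is meant? Here unless something else is named, an energy here is an electronic energy at M06-2X/def2-TZVP on geometries from B3LYP-D3(BJ)/def2-SVP in the gas phase, and a barrier is counted from the separated molecules. Between the two sides of the step the calculation has a -54.7 kcal/mol reaction energy in electronic energy between the separate, relaxed molecules of the two sides at M06-2X/def2-TZVP//B3LYP-D3(BJ)/def2-SVP in the gas phase. And how much does the height of the climb depend on the method? With the saddle point and the minima on both sides kept as optimised at B3LYP-D3(BJ)/def2-SVP, the barrier in electronic energy above the separated molecules in the gas phase comes to 13.6 kcal/mol at B3LYP-D3(BJ)/def2-SVP, 26.0 kcal/mol at M06-2X/6-31G(d), 19.1 kcal/mol at PBE0-D3(BJ)/def2-TZVP, 23.2 kcal/mol at ωB97X-D/def2-SVP and 29.2 kcal/mol at M06-2X/def2-TZVP. The blind forecast of 19.0 kcal/mol for the barrier in electronic energy above the separated molecules at M06-2X/def2-TZVP//B3LYP-D3(BJ)/def2-SVP in the gas phase was 10.2 kcal/mol too low.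

What does the climb ask of each molecule? The electronic distortion energy of partner B at B3LYP-D3(BJ)/def2-SVP in the gas phase, 28.6 kcal/mol, is larger than that of partner A, 2.0 kcal/mol. Set against that stands an electronic interaction energy of -17.0 kcal/mol between the two distorted partners at the transition state at B3LYP-D3(BJ)/def2-SVP in the gas phase.

Is the top of the climb a genuine saddle point? The optimised structure has a single imaginary frequency of 449i cm-1, and the path has a single stage. Which atoms move in that mode? O5-O1 makes up 33% of the stretching of the several forming and breaking bonds in the imaginary mode, and O5-H5 makes up 1% of the stretching of the several forming and breaking bonds in the imaginary mode.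

Now the contact at the substituted carbon: the saddle point has C3-O5 measuring 2.02 Å at the transition state. The forecast of 2.25 Å for C3-O5 was 0.23 Å too long. And the contact at the methylene end? C4-O5 at the transition state, 2.06 Å, is longer than C3-O5, 2.02 Å. For scale, the finished ring has C4-O5 measuring 1.43 Å at the product end of the path and C3-O5 measuring 1.42 Å.

What of the hydrogen? Partner B starts with O5-H5 measuring 0.99 Å at the reactant end of the path, and the saddle point has O5-H5 measuring 1.03 Å at the transition state. The forecast of 1.02 Å for O5-H5 was 0.01 Å too short, which counts as a hit. On the receiving side the optimised structure has H5-O10 measuring 1.57 Å. The peroxide link starts with O5-O1 measuring 1.42 Å at the reactant end of the path and stands at O5-O1 measuring 1.84 Å at the transition state.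

Lengths alone leave open how far each bond has travelled, and that needs a scale of its own: the charges are IAO charges and the bond orders are of Wiberg's kind, in the IAO basis, at B3LYP-D3(BJ)/def2-SVP. For the carbon-oxygen contacts, C4-O5 has made 37% of its change in bond order at the transition state, and C3-O5 has made 34% of its change in bond order. For the hydrogen, O5-H5 has made 14% of its change in bond order, and H5-O10 has made 15% of its change in bond order. O5-O1 has made 48% of its change in bond order. And the sequence? Along the path O5-O1 changes before O5-H5, and along the path H5-O10 and O5-H5 change together. On average the several forming and breaking bonds stand at 30% of their change in bond order at the transition state, and beside that the calculation has a synchronicity of 0.74 at the transition state. That leaves the position of the saddle point on the path: the blind forecast that the transition state would be central does not hold: the saddle point is early. On the same geometries the more reliable ωB97M-V/def2-TZVP gives this step a barrier of 24.7 kcal/mol.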